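Notes on the nitrous oxide step, for later. The forecaster had the structures, the bonds that change, the level and the medium to go on. It had no number from the calculation, neither an energy nor a length.

The step as drawn: `[N-:8]=[N+:1]=[O:7].CC(C)(C)O[C:6](C)=[CH2:3]>>CC(C)(C)O[C@:6]1(C)[N:8]=[N:1][O:7][CH2:3]1`. As drawn, from left to right, this step is a 1,3-dipolar cycloaddition of nitrous oxide to an alkene. Partner A is `[N-:8]=[N+:1]=[O:7]`, which bears N1, O7 and N8, and partner B is `[CH2:3]=[C:6](C)OC(C)(C)C`, which bears C3 and C6.

Reading the structures: C6 carries a tert-butoxy group and a methyl group, and C3 is the methylene end of the double bond. O7 closes onto C3 and N8 closes onto C6, so the two new bonds are O7-C3 and N8-C6. A five-membered ring results, with N1 between N8 and O7. C3-C6 drops to a single bond, and so does O7-N1.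

The forecaster thought partner A would be a reluctant partner, with strong pi bonds and a costly bend toward the ring. The forecaster reasoned that the alkoxy and methyl groups on C6 would make the double bond electron rich. The forecaster thought the orbital match at the N8-C6 end would be less than ideal, because N8 would meet the oxygen-bearing C6 and not the more nucleophilic C3. The forecaster concluded that the alkene would help less than it could in bringing the barrier down. The forecaster expected the two forming bonds to be unequal. N8-C6 should be the shorter, because the nitrogen end should engage more tightly. O7-C3 should be the longer, because the oxygen end should be the sluggish one. The forecaster judged that the transition state would sit centrally between reactants and product.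

Now the calculation. The path has a single stage. Energies next, with a convention for them: unless the sentence names something else, read every energy as electronic energy with zero-point energy at ωB97M-V/def2-TZVP on geometries from B3LYP-D3(BJ)/def2-SVP in the gas phase and every barrier as measured from the separated molecules.

What does bending the partners cost? The electronic distortion energy of partner A at B3LYP-D3(BJ)/def2-SVP in the gas phase, 40.6 kcal/mol, is larger than that of partner B, 11.8 kcal/mol. Set against that comes an electronic interaction energy of -24.3 kcal/mol between the two distorted partners at the transition state at B3LYP-D3(BJ)/def2-SVP in the gas phase. The 40.6 kcal/mol of electronic energy to distort partner A, the 11.8 kcal/mol of electronic energy to distort partner B and the electronic interaction energy of -24.3 kcal/mol between them add up to the barrier of 28.1 kcal/mol in electronic energy above the separated molecules at B3LYP-D3(BJ)/def2-SVP in the gas phase. For the climb itself the calculation gives a 35.1 kcal/mol barrier at ωB97M-V/def2-TZVP//B3LYP-D3(BJ)/def2-SVP in the gas phase, in electronic energy with zero-point energy, above the separated molecules. The blind forecast of 24.0 kcal/mol for the barrier in electronic energy with zero-point energy above the separated molecules at ωB97M-V/def2-TZVP//B3LYP-D3(BJ)/def2-SVP in the gas phase came out 11.1 kcal/mol too low. Across the whole step there is a reaction energy of -6.0 kcal/mol at ωB97M-V/def2-TZVP//B3LYP-D3(BJ)/def2-SVP in the gas phase, in electronic energy with zero-point energy, between the separate, relaxed molecules of the two sides.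

Now the orbital energies. The gap from the HOMO of partner A to the LUMO of partner B at B3LYP-D3(BJ)/def2-SVP, 10.3 eV, is larger than the gap from the HOMO of partner B to the LUMO of partner A at B3LYP-D3(BJ)/def2-SVP, 5.5 eV.

On to the geometry, starting from the closed ring, which has O7-C3 at 1.42 Å at the product end of the path and N8-C6 at 1.50 Å. The optimised saddle point has O7-C3 at 2.00 Å at the transition state. The forecast of 2.25 Å for O7-C3 came out 0.25 Å too long. The other forming bond comes with N8-C6 at 2.06 Å. The forecast of 2.15 Å for N8-C6 came out 0.09 Å too long, which counts as a hit. But the guess that N8-C6 would be the shorter of the two forming bonds did not hold.

Electrons and bonds remain, and they need a definition: by bond order is meant the Wiberg bond order in the IAO basis, by charge the IAO charge, at B3LYP-D3(BJ)/def2-SVP. Partner B has given up 0.24 e of charge at the transition state, and partner A has taken up 0.24 e of charge at the transition state. The methylene end runs from -0.42 e on C3 at the reactant end of the path to -0.25 e on C3 at the transition state.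

Now the bonds at the saddle point. The bond order of O7-C3 at the transition state, 0.40, and that of N8-C6, 0.39, are about the same. The bonds being given up stand at a C3-C6 bond order of 1.37 at the transition state and an O7-N1 bond order of 1.34. Beside them stands an N8-N1 bond order of 2.07.

How far have the new bonds come? O7-C3 has covered 41% of the way to its product bond order, and N8-C6 has covered 43% of the way to its product bond order. The calculation assigns a synchronicity of 0.98 at the transition state. On average the two forming bonds stand at 42% of their change in bond order at the transition state. The blind forecast that the transition state would be central holds: the transition state is central.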